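In the reactant, `CN(C)C(=O)[C@H:8]([C:6]#[CH:3])[O:9][S:7]C`, C8 is a stereocentre bearing one hydrogen and three further groups: the dimethylamide group through its carbonyl carbon, the ethynyl group through C6, and O9. O9 is bonded to S7, and S7 carries a methyl group. The product is `CN(C)C(=O)[CH:8]=[C:6]=[CH:3][S@@:7](C)=[O:9]`. The step drawn here, read from left to right, is a [2,3]-sigmatropic rearrangement of a propargylic sulfenate to an allenyl sulfoxide. In the reactant, C6 and C3 share a triple bond, and C3, the terminal carbon, carries one hydrogen. S7 has two neighbours there, O9 and the methyl carbon. On the product side, C8, C6 and C3 stand in a row as an allene. C8 carries one hydrogen and the amide carbonyl carbon, and C3 carries one hydrogen and S7. S7 now has three neighbours, C3, O9 and the methyl carbon, and it is the stereocentre of the product. The new bond is C3-S7, and the bond that is gone is C8-O9. C6-C8 rises to a double bond. O9-S7 rises to a double bond. C3-C6 is drawn triple in the reactant and double in the product. At the transition state, the reacting atoms form a ring of five atoms. Each reaction energy is taken between the reactant and the product, each at its lowest located minimum; both levels are run on one set of geometries, from B3LYP-D3(BJ)/def2-SVP; the energies are electronic, in the gas phase. For this step the calculation gives a reaction energy of -4.0 kcal/mol at M06-2X/def2-TZVP and of -6.2 kcal/mol at ωB97M-V/def2-TZVP, a shift of -2.2 kcal/mol. For this class (138 counted steps), shifts run from -3.4 kcal/mol to -1.9 kcal/mol in eight cases of ten, with a median of -2.6 kcal/mol; this step, one of those counted, lies inside that span. For a further step in this class, the estimate of the reaction energy at ωB97M-V/def2-TZVP is the value at M06-2X/def2-TZVP less 2.6 kcal/mol, give or take 0.8 kcal/mol, that span's farthest reach from its median; what the margin covers is the shift's spread among the counted steps, not the error of either level. Worked on this step, -4.0 kcal/mol less 2.6 kcal/mol makes -6.6 kcal/mol; the value computed at ωB97M-V/def2-TZVP is -6.2 kcal/mol, a gap of 0.4 kcal/mol, inside the margin; the rule aside, 2.2 kcal/mol separates the value at M06-2X/def2-TZVP from the value at ωB97M-V/def2-TZVP.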